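`O=C[c:7]1nc[cH:8][n:1][n:2]1.COC(C[C:6]#[CH:5])OC`

C7 of the triazine `O=C[c:7]1nc[cH:8][n:1][n:2]1` carries the formyl group and is bonded in the ring to N2 and to the unlabelled ring nitrogen. C8 carries a hydrogen and is bonded to N1 and to the unlabelled ring CH. The ring of `O=C[c:7]1nc[cH:8][n:1][n:2]1` has six members, three of them nitrogen. C7 and C8 are linked through N2 and N1 on one side and through the unlabelled nitrogen and the ring CH on the other. In the alkyne `[CH:5]#[C:6]CC(OC)OC`, C5 is the terminal carbon and bears a hydrogen. C6 bears a methylene group, and that methylene is bonded to a carbon with two methoxy groups and one hydrogen. The reaction as drawn: `O=C[c:7]1nc[cH:8][n:1][n:2]1.COC(C[C:6]#[CH:5])OC>>COC(C[c:6]1[cH:8]cn[c:7](C=O)[cH:5]1)OC.[N:1]#[N:2]`. As drawn, from left to right, this step is a Diels-Alder reaction of a triazine or pyridazine with an alkyne in which dinitrogen leaves in the same kinetic step. From the saddle point the path followed at this level leads down to the aromatic ring and dinitrogen and passes the bicyclic adduct's geometry without stopping at a minimum. Two new carbon-carbon bonds link the two molecules: C7-C5 forms and C8-C6 forms. Two bonds of the triazine ring break: C7-N2 breaks and N1-C8 breaks. N2 and N1 leave as `[N:1]#[N:2]`, in which N2-N1 is a triple bond. C5-C6, a triple bond in the alkyne, is a ring bond in the product. The new ring of `COC(C[c:6]1[cH:8]cn[c:7](C=O)[cH:5]1)OC` is a pyridine, and the unlabelled nitrogen is its ring nitrogen. In that ring C7 bears the formyl group, C5 and C8 each bear a hydrogen, and C6 bears the methylene group. Both barriers are electronic energies in the gas phase, counted from the separated molecules, on geometries from B3LYP-D3(BJ)/def2-SVP. At M06-2X/def2-TZVP this step's barrier is 22.0 kcal/mol, at ωB97M-V/def2-TZVP 21.5 kcal/mol: a move by -0.5 kcal/mol. In its class the 296 steps computed alike have a median move of -0.5 kcal/mol; between -1.0 kcal/mol and -0.1 kcal/mol fall eight of ten moves: this step lies inside that span. The class's median move is small, -0.5 kcal/mol, so it is the allowance that counts; on a next step computed alike the M06-2X/def2-TZVP barrier and the class's median together estimate the barrier that ωB97M-V/def2-TZVP would give, allowance 0.5 kcal/mol: of the steps counted, eight of ten or more bear that out. Left as they are, this step's two barriers are 0.5 kcal/mol apart; the sum with the median is 21.5 kcal/mol, 0.0 kcal/mol the distance left: within the allowance. This step is one of the 296 steps counted.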